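`O=[C:7]1[CH2:4][C:9](Br)=[C:2](C(F)(F)F)[CH2:8][O:5]1`

Two bonds have to be broken, C4-C7 and C8-O5, and none has to be made between atoms that stand apart, in the reaction `O=[C:7]1[CH2:4][C:9](Br)=[C:2](C(F)(F)F)[CH2:8][O:5]1>>O=[C:7]=[O:5].FC(F)(F)[C:2]([C:9](Br)=[CH2:4])=[CH2:8]`. As drawn, from left to right, this step is a retro-hetero-Diels-Alder loss of carbon dioxide from a 3,6-dihydro-2-pyranone to a diene.

The reactant, `O=[C:7]1[CH2:4][C:9](Br)=[C:2](C(F)(F)F)[CH2:8][O:5]1`, is a six-membered ring that holds one oxygen atom and one carbon-carbon double bond. Going round the ring from the carbonyl carbon C7, one meets the methylene carbon C4, then C9 with its bromine, then C2 with its trifluoromethyl group, then the methylene carbon C8, and finally the ring oxygen O5, which is bonded back to C7. C7 also carries the carbonyl oxygen outside the ring, and it bears no hydrogen. C9 and C2 are the two ends of the drawn ring double bond.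

The two bonds to be broken differ in their atoms. C4-C7 is a carbon-carbon single bond between a methylene carbon and the carbonyl carbon. C8-O5 is a carbon-oxygen single bond between the other methylene carbon and the ring oxygen. Neither the bromine nor the trifluoromethyl group stands on an atom of these two bonds: each stands one atom away, the bromine on the neighbour of C4 and the trifluoromethyl group on the neighbour of C8.

With both bonds broken, the ring comes apart into two molecules. O5, C7 and the carbonyl oxygen leave as carbon dioxide, `O=[C:7]=[O:5]`, and O5-C7 rises to a double bond. The four carbons C4, C9, C2 and C8 remain as one chain, the diene `[CH2:4]=[C:9](Br)[C:2](=[CH2:8])C(F)(F)F`. In that chain C4-C9 rises to a double bond, C2-C8 rises to a double bond, and C9-C2 drops to a single bond. The bromine stays on C9 and the trifluoromethyl group stays on C2. Both groups therefore stand on the two inner carbons of the diene, side by side, while C4 and C8 become its two methylene ends, each with two hydrogens and no other group.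

Where on the path between the reactant and these two products does the saddle point lie?

Energies are electronic, at B3LYP-D3(BJ)/def2-SVP in the gas phase, counted from the minimum at the reactant end of the path; how far a bond has come means the share made of its change in Wiberg bond order between the path's two ends. 40.3 kcal/mol up to the saddle point, -1.5 kcal/mol from end to end of the path. The saddle point has C4-C7 at 1.81 Å (bond order 0.57) and C8-O5 at 2.14 Å (bond order 0.29). There the two breaking bonds have come 55% of their way on the mean; in its class, 409 steps computed alike, the median is 53% and eight of ten lie between 50% and 56%: this step lies at the upper edge of that span. Of these steps the half with a reaction energy of -0.4 kcal/mol or under has its saddle points at a median of 53%, the other half at 54%: in this class the two halves do not part clearly; this step is of the half with the lower reaction energies. Its class beside two others computed alike, in the order of their median reaction energies; each gives that median and the median of how far the bonds have come at the saddle points: 273 steps of the kind a 1,3-dipolar cycloaddition of a nitrile imine to an alkene: -56.0 kcal/mol, 23%; 53 steps of the kind a [2+2] cycloaddition of a ketene with an alkene to a cyclobutanone: -28.4 kcal/mol, 41%; this step's own class, 409 steps: -0.4 kcal/mol, 53%. Over the steps of this step's class the bond in C4-C7's place is the further along at the saddle point in 0 of every 100, the one in C8-O5's place in 100; in 0 the two are level or no call can be made; in this step C8-O5 is the further along.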